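The question is how high the barrier of the step `[C@@H:1]1(N2CCCC2=O)c2c(OC(C)(C)[C@H:6]1[O:3][C:5](C)=[O:2])nccc2>>[OH:2][C:5](=[O:3])C.O=C1N(CCC1)[C:1]1=[CH:6]C(C)(C)Oc2ncccc12` stands and how long O2-H1 and O3-C6 are at its transition state.

The forecaster could see these structures, the bonds that change, the level, the medium and what was asked, and it saw no number of the calculation. In kind, the step is a loss of acetic acid from an acetate.

In the reactant, C1 carries H1, the lactam nitrogen and a bond to the pyridine ring. Its neighbour C6 carries the acetate through O3, and O2 is the carbonyl oxygen on C5. The carbon next to C6 bears two methyl groups and the ring oxygen. As drawn, O2-H1 forms, O3-C6 breaks and C1-H1 breaks. C5-O2 turns into a single bond, C5-O3 becomes a double bond and C6-C1 turns into a double bond. The products are acetic acid and a ring that keeps the lactam on C1.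

The forecaster pictured O2 taking H1 from C1 as the acetate leaves C6. It expected the cleavage of O3-C6 to run ahead of the hydrogen transfer. The forecaster argued that the ring oxygen on the carbon next to C6 should disfavour positive charge at C6. It reasoned that this penalty should raise the barrier somewhat and limit how far the cleavage of O3-C6 runs. The forecaster thought H1 should be relatively acidic on a carbon attached to the electron-poor pyridine ring and next to the lactam nitrogen. It expected conjugation of the new double bond with the ring and the nitrogen to lower the barrier. The forecaster judged that the activated hydrogen should outweigh the inductive penalty modestly. It expected the acidic H1 to lie somewhat advanced toward O2 in the transition state.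

OrbMol v2 (a neural network potential) provided both energies and geometries. The potential imitates ωB97M-V/def2-TZVPD. A small network trained on similar steps at the potential's target DFT level corrected each electronic energy. Numbers mean gas-phase electronic energy, counted from the path's first minimum.

For the step as a whole the calculation yields a reaction energy of -3.3 kcal/mol between the minima at either end, the products staying together as one complex. The step carries a barrier of 39.2 kcal/mol; the blind guess of 43.0 kcal/mol for the barrier came out 3.8 kcal/mol too high. The path started from a single initial conformer.

How far has each bond changed? The Wiberg bond orders were taken from GFN2-xTB. The three bonds that form or break show a bond order of 0.43 for O2-H1 at the saddle point, a bond order of 0.39 for O3-C6 and a bond order of 0.38 for C1-H1. The two carbon-oxygen bonds of the acetate and the ring bond between C6 and C1 come to a bond order of 1.40 for C5-O2, a bond order of 1.48 for C5-O3 and a bond order of 1.26 for C6-C1.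

Now the distances, beginning with the hydrogen. The bond that H1 leaves has a C1-H1 length of 1.09 Å in the path's first minimum and a C1-H1 distance of 1.37 Å in the transition structure. The acid on the product side has O2-H1 measuring 0.98 Å in the path's last minimum. The forming bond shows O2-H1 measuring 1.23 Å at the saddle point, and the forecast of 1.27 Å for O2-H1 came out 0.04 Å too long.

The acetate remains to be looked at. In the reactant it is tied to C6 with O3-C6 at 1.45 Å at the path's reactant end. The breaking bond has an O3-C6 length of 1.91 Å at the saddle. The guess of 2.10 Å for O3-C6 turned out 0.19 Å too long. The electronic energies hold no zero-point energy, and a hydrogen moves in this step. The drawing leaves out a hydrogen bond from the former H1 to a bridging oxygen, present at the end.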